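The bonds to be made and broken can be read from `Br[C:9]#[N+:6][O-:5].C1CC[C:1](=[S:4])CC1>>Br[C:9]1=[N:6][O:5][C:1]2(CCCCC2)[S:4]1`. Two bonds form, C9-S4 and O5-C1. No bond is lost outright. C9-N6 drops to a double bond. S4-C1 drops to a single bond. O5-N6 is drawn as a single bond on both sides.

As drawn, from left to right, this step is a 1,3-dipolar cycloaddition of a nitrile oxide to a thiocarbonyl group.

What are the two molecules? The partner on the left, `[O-:5][N+:6]#[C:9]Br`, is the nitrile oxide. Its chain of three atoms runs from C9 through N6 to O5, with a triple bond between C9 and N6. The partner on the right, `[S:4]=[C:1]1CCCCC1`, is cyclohexanethione. Its ring holds six carbon atoms, and C1 is one of them. S4 stands outside that ring, joined to C1 by a double bond.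

What do the reacting atoms bear? C9 carries a bromine atom, the one substituent of the nitrile oxide, and it has no hydrogen. N6 carries a formal positive charge and O5 a formal negative charge. O5 is the end of the chain and is bonded to N6 alone. On the other partner, S4 is bonded to C1 alone. C1 has a methylene group of the ring on either side, and it has no hydrogen.

Which end of the chain meets which end of the thiocarbonyl group? As drawn, C9 takes S4 and O5 takes C1. Each atom of the thiocarbonyl group thus gains a partner from the opposite end of the chain.

What comes out? The product is `Br[C:9]1=[N:6][O:5][C:1]2(CCCCC2)[S:4]1`. Its new ring has five members, running C9, N6, O5, C1, S4 and back to C9. C9 still carries the bromine atom and now has a double bond to N6. C1 now has four single bonds, to O5, to S4 and to its two ring neighbours, and so it belongs to both rings, the new one and the six-membered one. The formal charges on N6 and O5 are gone from the drawing.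

What shape do the reacting atoms take on the way? At the saddle point they form a ring of five atoms. A path was followed from that point down to both ends.

How far along that path does the saddle point of this step lie, and where does that stand among steps of its class?

Counted from the complex of the two partners, the energies are electronic, at B3LYP-D3(BJ)/def2-SVP in the gas phase; how far a bond has come is measured by the share made of its change in Wiberg bond order from end to end of the path. The barrier comes to 6.6 kcal/mol, the reaction energy to -40.0 kcal/mol. At the saddle point C9-S4 measures 2.53 Å (bond order 0.22) and O5-C1 measures 2.41 Å (bond order 0.17).

The 64 steps of its class, computed alike, have a median of 23% for how far the two forming bonds have come at the saddle point, and eight of ten lie between 18% and 24%; here it is 20% on the mean: this step lies inside that span. Up to a reaction energy of -35.4 kcal/mol, their median, these steps make up the more downhill half, with saddle points at a median of 20%; the other half at 24%: in this class the bonds have come less far at the saddle points of the more downhill steps; this step is of the more downhill half. The 154 classes computed alike, cut in three by their median reaction energies: in the most downhill third (-108.0 kcal/mol to -35.0 kcal/mol) the classes' saddle points lie at a median of 26%, in the middle third at 39%, in the third at the uphill end (-10.0 kcal/mol to +38.3 kcal/mol) at 51%; this step's class, at -35.4 kcal/mol, is of the first third; for related steps textbooks know this direction, the more downhill the earlier the saddle point, as the Hammond postulate. In this step's class the bonds have come within 5 points of the class's median in eight of ten or more of the steps: so much to allow for on a next step of the class; less far the more downhill that next step is. This step's reaction energy is better taken from ωB97M-V/def2-TZVP, which on the same geometries gives -49.9 kcal/mol. At ωB97M-V/def2-TZVP the median reaction energy for this step's class would be about -45 kcal/mol in place of -35.4 kcal/mol.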